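Which bonds have to be made and broken in `O=[c:4]1[o:9][n:5][c:2](-[c:6]2ccccc2Cc2ccccc2)[o:8]1>>O=[C:4]=[O:9].c1ccc(Cc2cccc[c:6]2[N:5]=[C:2]=[O:8])cc1`, and how does the barrier of this step stand among the steps of its class? The step drawn here, read from left to right, is a loss of carbon dioxide from a dioxazolone to an isocyanate (the Lossen type).

C6-N5 has to form, and C6-C2, N5-O9 and C4-O8 have to break; in the same step C2-O8 rises to a double bond, and O9-C4 rises to a double bond as well. The reactant is one molecule built on a five-membered ring of two carbons, two oxygens and one nitrogen. Round that ring C4 is bonded to O9, O9 to N5, N5 to C2, C2 to O8, and O8 to C4. C4 carries a carbonyl oxygen outside the ring, so it is bonded to three oxygens as drawn. N5 has a double bond to C2, a single bond to O9 and no substituent. C2 carries the one carbon substituent of the ring, a benzene ring attached through C6. The carbon next to C6 in that benzene ring bears a benzyl group: a methylene bridge to a second, unsubstituted benzene ring. The benzyl group takes part in none of the bond changes. C6 is the atom that changes partner: it starts on C2 and gains its new bond to N5. The breaks at N5-O9 and C4-O8 open the five-membered ring in two places and divide it into two fragments. In the products C4 bears two double bonds to oxygen, one of them to O9, as carbon dioxide; C2 bears double bonds to N5 and O8 and has lost its carbon substituent; N5 now bears C6.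

Both barriers are electronic energies in the gas phase, counted from the reactant at its lowest located minimum, on geometries from B3LYP-D3(BJ)/def2-SVP. At B3LYP/def2-SVP this step's barrier is 40.2 kcal/mol, at B3LYP-D3(BJ)/def2-SVP 38.3 kcal/mol: a move by -1.9 kcal/mol. That move has a median of -0.3 kcal/mol in its class (213 steps computed alike) and runs from -0.6 kcal/mol to -0.2 kcal/mol in eight of ten: this step lies under the lower end of that span. The class's median move, -0.3 kcal/mol, is small: what counts on a next step of this class computed alike is the allowance: the barrier at B3LYP/def2-SVP with the median added came within 0.3 kcal/mol of the barrier at B3LYP-D3(BJ)/def2-SVP in eight of ten or more of these steps. For this step the sum is 39.9 kcal/mol and the barrier at B3LYP-D3(BJ)/def2-SVP 38.3 kcal/mol: 1.6 kcal/mol apart, outside the allowance; without the median added the miss is 1.9 kcal/mol; this step is one of the 213 steps counted.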